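The case turns on one ring carbon and the two neighbours open to its formyl group. The ring as drawn is five-membered and all carbon. In `C[Si](C)(C)[C:7]1=[CH:6][CH:2]=[CH:3][C@:9]1(C)[CH:5]=O` the atom C9 carries a methyl group and a formyl group, whose carbon is C5. C9 stands between two ring atoms that are dressed differently: C7 bears the trimethylsilyl group, whereas C3 bears a hydrogen atom. The remaining ring atoms, C6 and C2, each carry a hydrogen atom, and the double bonds as drawn are C7-C6 and C2-C3.

The formyl group can leave C9 for either neighbour. C5-C9 breaks on both routes, and the routes part in the bond that forms. The shift away from the group is drawn as `C[Si](C)(C)[C:7]1=[CH:6][CH:2]=[CH:3][C@:9]1(C)[CH:5]=O>>C[Si](C)(C)[C:7]1=[C:9](C)[C@@H:3]([CH:5]=O)[CH:2]=[CH:6]1`. Here C5-C3 forms. C9-C7 and C2-C6 rise to double bonds, and C3-C2 and C6-C7 drop to single bonds. C3 then holds a hydrogen atom and the formyl group, and the trimethylsilyl group stays on C7, a ring carbon in a double bond. The shift onto the substituted carbon is drawn as `C[Si](C)(C)[C:7]1=[CH:6][CH:2]=[CH:3][C@@:9]1(C)[CH:5]=O>>C[Si](C)(C)[C@@:7]1([CH:5]=O)[C:9](C)=[CH:3][CH:2]=[CH:6]1`. Here C5-C7 forms. C9-C3 and C6-C2 rise to double bonds, and C7-C6 and C2-C3 drop to single bonds. C7 then carries both the trimethylsilyl group and the formyl group, next to C9 with its methyl group. The reactants drawn for the two routes are mirror images, but either enantiomer can take either route.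

From these structures alone one would expect the receiving carbon to make the whole difference. The forecaster reasoned that the large silyl group on C7 would project into the region that the formyl carbon must occupy on its way across. It reasoned that the product of that route would be the less stable one. Landing on C3 should meet no such obstacle, and the silyl group should stay on its unsaturated ring carbon. The forecaster expected that the shift away from the group would have the lower barrier.

The setting, unless another is named: electronic energy, ωB97M-V/def2-TZVP//B3LYP-D3(BJ)/def2-SVP, the gas phase, with a barrier measured from the reactant at its lowest located minimum. The blind forecast that the shift away from the group path would have the lower barrier does not hold: the barrier in electronic energy above the reactant at its lowest located minimum at ωB97M-V/def2-TZVP//B3LYP-D3(BJ)/def2-SVP in the gas phase on the shift onto the substituted carbon path, 14.5 kcal/mol, and that on the shift away from the group path, 15.5 kcal/mol, are about the same.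

The transition states come next, and the question there is how far each bond has travelled. By bond order is meant the Wiberg bond order in the IAO basis, by charge the IAO charge, at B3LYP-D3(BJ)/def2-SVP. Take the shift away from the group: C5-C3 stands at 48% of its change in bond order at the transition state of the shift away from the group path, and C5-C9 stands at 54% of its change in bond order. On the shift onto the substituted carbon, C5-C7 stands at 46% of its change in bond order at the transition state of the shift onto the substituted carbon path, and C5-C9 stands at 49% of its change in bond order. C5-C9 and C5-C7 are about equally far along at the transition state of the shift onto the substituted carbon path. As for the place of the saddle point along each route, the transition state is central in both paths.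

Setting the two transition states against each other, the barrier in electronic energy above the reactant at its lowest located minimum at ωB97M-V/def2-TZVP//B3LYP-D3(BJ)/def2-SVP in the gas phase of the shift away from the group path and that of the shift onto the substituted carbon path lie 1.0 kcal/mol apart, which counts as about the same. The shift onto the substituted carbon path and the shift away from the group path lie too close to name a winner.

What of the charges at these two saddle points? The atoms that take part on both routes are C5 and C9, the migrating carbon and the carbon it leaves. The two paths are about the same in the charge on C5 and the charge on C9, all at the transition state. The receiving atom differs from route to route, and each has its own figure. On the shift onto the substituted carbon, the receiving atom carries a charge of -0.29 e on C7 at the transition state of the shift onto the substituted carbon path. On the shift away from the group, the receiving atom carries a charge of -0.15 e on C3 at the transition state of the shift away from the group path.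

The two routes end in the products drawn above, one with C7 as a saturated ring carbon and one with C7 in a double bond to C9. The reaction energy in electronic energy between the reactant and the product, each at its lowest located minimum at ωB97M-V/def2-TZVP//B3LYP-D3(BJ)/def2-SVP in the gas phase on the shift onto the substituted carbon path, -3.9 kcal/mol, is lower than that on the shift away from the group path, 1.7 kcal/mol. The forecaster's guess that the shift onto the substituted carbon would give the less stable product does not hold at this level. A second pair of barriers stands beside the first, and the barrier in electronic energy above the reactant at its lowest located minimum at B3LYP-D3(BJ)/def2-SVP in the gas phase on the shift away from the group path, 15.0 kcal/mol, is higher than that on the shift onto the substituted carbon path, 13.8 kcal/mol.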